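The reaction as drawn is `C/[N:1]=[C:3](\C)[C:9](=O)O>>C/[N+:1]([C:9](=O)O)=[C-:3]\C`: in the reactant a methyl group sits on N1, while C3 carries a second methyl group and a carboxylic acid group, attached through its carbon C9. The steps of one class all share one pattern of changing bonds between the same elements; in this step a carbon-nitrogen bond forms and a carbon-carbon bond breaks; the members are steps that start from one molecule, taken from two public data sets and computed anew. Membership goes by the changing bonds and by which of them share an atom, not by what else the molecule bears; the largest member has 10 non-hydrogen atoms. The reactant is an open-chain imine whose double bond joins N1 to C3. C9 is bonded to a carbonyl oxygen and a hydroxyl oxygen, and its one link to the imine runs through C3. N1 has no bond to C9 in this structure, and the two atoms share C3 as a neighbour. In the step the C9-C3 bond breaks and the C9-N1 bond forms, which passes the acid group from the carbon to the nitrogen of the imine. Both changes involve C9, and at the saddle point the reacting atoms N1, C3 and C9 form a ring of three atoms. In the product N1 bears the methyl group, the acid group and a formal positive charge, while C3 has a formal negative charge and a methyl group as its one substituent.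
Counted from the minimum at the reactant end of the path: electronic energies, gas phase, geometries from B3LYP-D3(BJ)/def2-SVP throughout. +0.5 kcal/mol: by so much this step's barrier moves from B3LYP/def2-SVP, 61.5 kcal/mol, to B3LYP-D3(BJ)/def2-SVP, 62.0 kcal/mol. Among the 297 steps of its class computed alike the median move is -0.3 kcal/mol; between -1.0 kcal/mol and +0.4 kcal/mol lie eight of ten: this step lies over the upper end of that span. A small median move, -0.3 kcal/mol: the allowance is what to mind; take the barrier at B3LYP/def2-SVP of a next step computed alike and add the median of its class; the barrier at B3LYP-D3(BJ)/def2-SVP should lie within 0.7 kcal/mol of that: it held in eight of ten or more of these steps. This step's own barriers, 61.5 kcal/mol at B3LYP/def2-SVP and 62.0 kcal/mol at B3LYP-D3(BJ)/def2-SVP, differ by 0.5 kcal/mol; the sum with the median, 61.2 kcal/mol, is 0.8 kcal/mol off, outside the allowance; for this one step adding the median widens the miss. This step is one of the 297 steps counted.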